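Two sulfur atoms bonded to each other stand at the centre of the starting molecule, with an oxygen and a tert-butyl group on one of them and a two-carbon chain ending in an acetate on the other: `CC(=O)OC[CH2:9][S:7][S@:5](C(C)(C)C)=[O:3]>>CC(=O)OC[CH:9]=[S:7].CC(C)(C)[S:5][OH:3]`. As drawn, from left to right, this step is a syn elimination of a thiosulfinate over five centres, giving a thiocarbonyl compound and a sulfenic acid. C9 is a methylene carbon: it carries H9 and a second hydrogen, it is bonded to S7, and its other carbon neighbour is the methylene that carries the acetate oxygen. S7 has two partners, C9 and S5. S5 has three, S7, O3 and the tert-butyl group, and it is drawn with a defined configuration. O3 is bonded to S5 alone. H9 passes from C9 to O3: H9-C9 breaks and H9-O3 forms. S7-S5 breaks as well, and the molecule parts in two. C9-S7 rises to a double bond, and S5-O3 drops to a single bond. The fragment holding C9 and S7 is the thioaldehyde `CC(=O)OC[CH:9]=[S:7]`, with one hydrogen left on C9. The fragment holding S5 is the sulfenic acid `CC(C)(C)[S:5][OH:3]`, in which O3 carries the former H9. The structures are the gas-phase ones throughout, and a solvent model is laid on them in single-point calculations; every barrier here is an electronic energy at B3LYP-D3(BJ)/def2-SVP; a barrier is counted from the reactant at its lowest located minimum. From the gas phase to a conductor-like polarizable continuum model of acetonitrile this step's barrier goes from 18.9 kcal/mol to 19.2 kcal/mol; that makes a shift of +0.3 kcal/mol. In the class as counted, 89 steps, the shift of the barrier has +0.9 kcal/mol as its median and +0.1 kcal/mol to +1.5 kcal/mol as the span of eight in ten; this step belongs to those counted and lies within that span. Turning to a further step of this class, to get the barrier in the conductor-like model of acetonitrile, add 0.9 kcal/mol to the one in the gas phase, the margin being 0.8 kcal/mol, the farthest that the span runs from its median; the margin takes up the spread of the shift: how near a continuum model comes to a real solvent is another matter; more than half of the median shift is margin here (0.8 kcal/mol of 0.9 kcal/mol): the direction carries to a further step, the size much less so. Taking this step as the case, 18.9 kcal/mol plus 0.9 kcal/mol is 19.8 kcal/mol; the calculation in the conductor-like model of acetonitrile gives 19.2 kcal/mol, so that 0.6 kcal/mol lies between the two, inside the margin; without the 0.9 kcal/mol of the rule the gap is 0.3 kcal/mol, the smaller of the two: here the 0.9 kcal/mol takes the estimate further off. Oxidised sulfur needs a larger basis than def2-SVP. With the geometries unchanged, a better level, ωB97M-V/def2-TZVP, gives this step a gas-phase barrier of 27.5 kcal/mol.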